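The bonds to be made and broken carry their atom labels in the reaction as drawn: `C[N:9]=[N+:1]=[N-:6].CC[C:3](C(=O)OC)=[CH2:2]>>CC[C@:3]1(C(=O)OC)[N:9](C)[N:1]=[N:6][CH2:2]1`. As drawn, from left to right, this step is a 1,3-dipolar cycloaddition of an azide to an alkene.

Two bonds form, N9-C3 and N6-C2, and no bond is drawn as breaking. N9-N1 drops to a single bond. C3-C2 drops to a single bond. N1-N6 is drawn as a double bond on both sides of the arrow.

The azide `C[N:9]=[N+:1]=[N-:6]` is a chain of three nitrogens. N9 carries the methyl group and is doubly bonded to N1, which bears the formal positive charge; N1 is doubly bonded to N6, the terminal nitrogen, which bears the formal negative charge. The alkene `[CH2:2]=[C:3](CC)C(=O)OC` has two different ends. C2 is a methylene end, with two hydrogens and its double bond to C3. C3 bears no hydrogen: it carries an ethyl group and a methyl ester group, the latter attached through its carbonyl carbon. Each new bond joins one end of the azide chain to one end of the alkene: N9, which bears the methyl group, bonds to the substituted carbon C3, and the terminal N6 bonds to the methylene carbon C2. The central N1 gains no new partner, and the ethyl and ester groups take part in no bond change.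

The product `CC[C@@:3]1(C(=O)OC)[CH2:2][N:6]=[N:1][N:9]1C` holds a new ring of five atoms, with three nitrogens in a row and two carbons, and its formal charges are gone. N9 now bears three single bonds, to its methyl group, N1 and C3. C3 is a quaternary stereocentre, drawn as one configuration, bearing the ethyl group, the ester group, N9 and C2.

Barriers from the separated molecules, in electronic energy, in the gas phase, on geometries optimised at B3LYP-D3(BJ)/def2-SVP. From B3LYP/def2-SVP to B3LYP-D3(BJ)/def2-SVP this step's barrier goes from 18.8 kcal/mol to 10.5 kcal/mol: by -8.3 kcal/mol. That move has a median of -7.8 kcal/mol in its class (443 steps computed alike) and runs from -9.4 kcal/mol to -6.3 kcal/mol in eight of ten: this step lies inside that span. The barrier at B3LYP/def2-SVP with the class's median added came within 1.6 kcal/mol of the barrier at B3LYP-D3(BJ)/def2-SVP in eight of ten or more of these steps: allow for as much on a next step of the class. Held against this step: the sum, 11.0 kcal/mol, lies 0.5 kcal/mol from the barrier at B3LYP-D3(BJ)/def2-SVP, 10.5 kcal/mol: inside the allowance.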